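`C[C@@H:6](C1OCCO1)[C:5](=O)[CH:4]=[N+:1]=[N-:8]>>C[C@@H:6](C1OCCO1)[CH:4]=[C:5]=O.[N:1]#[N:8]`

`C[C@H:6](Br)[C:5](=[O:7])[CH:4]=[N+:1]=[N-:8]>>C[C@H:6](Br)[CH:4]=[C:5]=[O:7].[N:1]#[N:8]`

Read from left to right, both reactions drawn here are of one class: each is a Wolff rearrangement.

The single change between the two structures is the group on C6: the 1,3-dioxolan-2-yl member has that ring there, and the bromo member has a bromine atom. The ring has five atoms, three carbons and two oxygens, and it is attached through the carbon that stands between the two oxygens. Everything else is shared. Each reactant is a diazo ketone: C6 also carries a methyl group and a hydrogen and is bonded to the carbonyl carbon C5, and C5 is bonded to C4, which carries one hydrogen and the diazo unit, with N1 on C4 and N8 at the end. In both reactions C6-C4 forms, C6-C5 breaks and C4-N1 breaks. C5-C4 rises to a double bond and N1-N8 rises to a triple bond. The changed group stands directly on a reacting atom: C6 is an end of the new bond and of a broken one, and the group stays on C6. The products of each member are a ketene, in which C4 carries C6 and one hydrogen and C5 keeps its oxygen, and dinitrogen from N1 and N8.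

Two barriers that lie 1.0 kcal/mol or less apart count as too close to call; both levels are asked on one set of geometries, optimised at B3LYP-D3(BJ)/def2-SVP; both members' barriers are counted from the reactant at its lowest located minimum; the kind of energy and the medium stay the same throughout: electronic energy, in the gas phase.

At B3LYP-D3(BJ)/def2-SVP the barrier is 43.2 kcal/mol for the 1,3-dioxolan-2-yl member and 45.4 kcal/mol for the bromo member: the two lie 2.2 kcal/mol apart, and the 1,3-dioxolan-2-yl member has the lower barrier.

The barriers at B3LYP-D3(BJ)/def2-TZVP are 36.8 kcal/mol for the 1,3-dioxolan-2-yl member and 39.6 kcal/mol for the bromo member; the 1,3-dioxolan-2-yl member's is the lower by 2.8 kcal/mol.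

From B3LYP-D3(BJ)/def2-SVP to B3LYP-D3(BJ)/def2-TZVP the 1,3-dioxolan-2-yl member's barrier moves by -6.4 kcal/mol and the bromo member's by -5.8 kcal/mol; the gap, the bromo member's barrier less the 1,3-dioxolan-2-yl member's, goes from +2.2 kcal/mol to +2.8 kcal/mol: a move of 0.6 kcal/mol.

With 135 pairs of 108 reactions of this class counted, the sizes of the moves have these medians: 5.9 kcal/mol for a barrier, 0.6 kcal/mol for a gap; for eight of ten gaps the move is 1.1 kcal/mol or less; counted over the 64 pairs whose gap is called at B3LYP-D3(BJ)/def2-SVP: the same order at B3LYP-D3(BJ)/def2-TZVP in 52, the other order in none, too close to call in 12; this pair is one of those counted.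

Turning to a further pair of the class, the gap at B3LYP-D3(BJ)/def2-SVP carries over to B3LYP-D3(BJ)/def2-TZVP as it is, within 1.1 kcal/mol in eight cases of ten; a single barrier is another matter: its median move, 5.9 kcal/mol, is at least twice the gap's, 0.6 kcal/mol; none of these numbers says how accurate either level is.

This pair's gap moves by 0.6 kcal/mol, within the 1.1 kcal/mol that eight of ten keep; the order of the two holds, with the 1,3-dioxolan-2-yl member the lower at B3LYP-D3(BJ)/def2-SVP as at B3LYP-D3(BJ)/def2-TZVP.

How often such an estimate holds was counted on some computed cases of the class; for further cases it may hold less often.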